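Bonds to make, bonds to break: that is where we start, with the reaction drawn as `C/[C:8](C[N:9](C)[CH:7]=O)=[CH:3]\N>>C[C:8]1([CH:3](N)[CH:7]=O)C[N:9]1C`. C7-C3 forms and N9-C8 forms. N9-C7 breaks. C8-C3 drops to a single bond.

Let us read the left-hand side slowly. C8 carries a methyl group and a methylene group, and it is double-bonded to C3. C3 carries an amino group and one hydrogen. The methylene group links C8 to N9, and N9 bears a methyl group of its own. The third partner of N9 is C7, the carbon of a formyl group, with its oxygen and its hydrogen.

Now the right-hand side. C8, N9 and the methylene carbon make a three-membered ring, and N9 keeps its methyl group. C8 keeps its methyl group too, and its fourth partner is C3. C3 still bears the amino group, and it is joined to C7, which still has its oxygen and its hydrogen. So the formyl group has left N9 for C3, and N9 has taken up a bond to C8. Both sides are drawn neutral, with no formal charge anywhere, and no hydrogen changes its partner.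

All four bonds on our list run among the same four atoms. Go round them on the board: C3 to C7, C7 to N9, N9 to C8, C8 to C3. Two of those sides are bonds of the reactant, and two are bonds that form.

What do we want to know, then? Where along the path does the transition state lie? How high is the barrier, and where does the product end stand? Do the bonds change together or one after the other?

Let us fix our conventions. The level is B3LYP-D3(BJ)/def2-SVP in the gas phase and the energies are given in electronic energy, unless something else is named; a barrier is counted from the minimum at the reactant end of the path. Charges are IAO charges and bond orders are Wiberg bond orders in the IAO basis.

We begin at the reactant side of the stretch, with our eyes on the three distances C7-C3, N9-C8 and N9-C7. 1% into the stretch of the path in which the bonds change, the electronic energy at B3LYP-D3(BJ)/def2-SVP in the gas phase stands at 34.4 kcal/mol above the minimum at the reactant end of the path; C7-C3 is 2.70 Å long (bond order 0.01), N9-C8 is 2.31 Å long (0.02), N9-C7 is 1.40 Å long (1.07).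

Next we look at the ring. At the transition state the reacting atoms C3, C7, N9 and C8 form a ring of four atoms. Where on the path does it stand? The transition state lies at 49% of the stretch of the path in which the bonds change, and judged by how far the bond changes have come, the transition state is central.

What do the two new bonds and the old one look like at the top? 49% into the stretch of the path in which the bonds change, the electronic energy at B3LYP-D3(BJ)/def2-SVP in the gas phase stands at 74.6 kcal/mol above the minimum at the reactant end of the path; C7-C3 is 1.79 Å long (bond order 0.62), N9-C8 is 1.87 Å long (0.45), N9-C7 is 1.57 Å long (0.77). The point at 49% of that stretch is not the path's end: its energy stands 40.2 kcal/mol above the minimum at the product end of the path. For the whole step the calculation gives a reaction energy in electronic energy between the minima at the two ends of the path at B3LYP-D3(BJ)/def2-SVP in the gas phase that comes to 34.4 kcal/mol.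

How high is the climb on this path? The climb comes out as a barrier in electronic energy above the minimum at the reactant end of the path at B3LYP-D3(BJ)/def2-SVP in the gas phase that comes to 74.6 kcal/mol. Beside it stands a barrier in electronic energy above the minimum at the reactant end of the path at ωB97M-V/def2-TZVP//B3LYP-D3(BJ)/def2-SVP in the gas phase that comes to 72.4 kcal/mol.

Now the sequence. Do the bonds change together or one after the other? Along the path the bonds change in one stage. At which place in the stretch is each bond half changed? C7-C3 is half changed at 43% of the stretch of the path in which the bonds change, N9-C8 is half changed at 50% of that stretch, and N9-C7 is half changed at 58% of that stretch. And what of the new bond on C3 against the old bond on N9? Along the path N9-C7 lags behind C7-C3.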